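For the step `CCC[N:1]([SiH3:8])[C:6](C)=[O:5]>>CCC/[N:1]=[C:6](\C)[O:5][SiH3:8]`, which bonds change, and what margin belongs on a further step of its class? Si8-O5 has to be made and Si8-N1 has to be broken. As drawn, from left to right, this step is a 1,3-shift of a silyl group from nitrogen to oxygen. The reactant `CCC[N:1]([SiH3:8])[C:6](C)=[O:5]` is an amide. Its N1 carries a propyl group, C6 and Si8, and Si8 bears three hydrogens. Its C6 is the carbonyl carbon: it carries a methyl group and a double bond to O5, and O5 is bonded to C6 alone. The product `CCC/[N:1]=[C:6](\C)[O:5][SiH3:8]` is a silyl imidate. Here N1 carries the propyl group and C6, while O5 is bonded to both C6 and Si8. N1-C6 rises to a double bond, and C6-O5 drops to a single bond. The new double bond is drawn with the propyl group and the methyl group on the same side. The comparison is of electronic energies in the gas phase; reaction energies are differences between the reactant and the product, each at its lowest located minimum; both levels are run on one set of geometries, from B3LYP-D3(BJ)/def2-SVP. The reaction energy of this step is 3.7 kcal/mol at B3LYP/def2-SVP, 6.2 kcal/mol at B3LYP-D3(BJ)/def2-SVP, a shift of +2.5 kcal/mol. Over 198 counted steps of this class, the shift has its median at +1.9 kcal/mol; +1.0 kcal/mol to +3.6 kcal/mol holds eight of ten; this step, one of those counted, lies inside that span. As to a further step of the class, the reaction energy at B3LYP-D3(BJ)/def2-SVP is estimated as the one at B3LYP/def2-SVP plus 1.9 kcal/mol, with a margin of 1.7 kcal/mol, as far as that span reaches from the median; the margin is on the shift between the two levels alone, not on how accurate either level is. On this step: 3.7 kcal/mol plus 1.9 kcal/mol gives 5.6 kcal/mol; at B3LYP-D3(BJ)/def2-SVP the calculation gives 6.2 kcal/mol; the difference, 0.6 kcal/mol, is inside the margin.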